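`[cH:4]1[cH:3][n:8][n:6][cH:5][n:11]1.C1[CH:1]=[CH:10]1`

One partner is a six-membered ring with three nitrogens. The other is a three-membered ring with one double bond and a methylene carbon.

In the larger ring, C5 sits between two nitrogens, N6 and N11. C3 has one nitrogen neighbour, N8, and one carbon neighbour, C4. In the smaller ring, the double bond joins C1 and C10. The step as drawn is `[cH:4]1[cH:3][n:8][n:6][cH:5][n:11]1.C1[CH:1]=[CH:10]1>>C1[C@H:1]2[C@H:3]3[CH:4]=[N:11][C@H:5]([N:6]=[N:8]3)[C@@H:10]12`.

As drawn, from left to right, this step is a Diels-Alder reaction of an azine with an alkene or allene.

C3-C1 and C5-C10 are the new bonds. As drawn, N8-N6 rises to a double bond and C4-N11 rises to a double bond, while C1-C10 drops to a single bond.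

What should the path look like from these structures alone? The forecaster reasoned that nothing on either partner needed to rearrange or pass on a proton. It expected a single concerted passage with no intermediate.

The forecaster reasoned that C5 would be the more electrophilic end with its two nitrogen neighbours. It expected C5-C10 to change before C3-C1.

The forecaster judged that the nitrogen-rich ring would be a good partner and that cyclopropene would be an exceptionally reactive one. It inferred a figure for the barrier from these two points.

The forecaster argued that a strongly exothermic step would push the transition state toward the reactant side. It reasoned that the disruption of the nitrogen ring would keep the transition state from being very early. It concluded that the transition state should be central.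

Unless something else is named, barriers are counted from the complex of the two partners and given in electronic energy, in the gas phase, at B3LYP-D3(BJ)/def2-SVP. The bond orders are of Wiberg's kind, in the IAO basis.

In how many stages does the path run? The blind forecast that the path would run in one stage holds: the path has a single stage.

On the climb, the bonds to watch are C3-C1 and C5-C10. The point at 25% of the stretch of the path in which the bonds change has an electronic energy at B3LYP-D3(BJ)/def2-SVP in the gas phase of 10.2 kcal/mol above the complex of the two partners, with 2.45 Å for C3-C1 (bond order 0.14), 2.43 Å for C5-C10 (0.15).

Where does the transition state lie? The transition state is reached at 42% of the stretch of the path in which the bonds change. The blind forecast that the transition state would be central does not hold: at the transition state the two forming bonds stand, on average, at 30% of their change in bond order; under 40% counts as early and over 60% as late, so it is early; the per cent of the stretch measures something else, the place on the way.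

Do C3-C1 and C5-C10 change in one motion, or one after the other? The blind forecast that C5-C10 would change before C3-C1 along the path does not hold: along the path C5-C10 and C3-C1 change together. C5-C10 and C3-C1 are about equally far along at the transition state.

How high is the barrier? The calculation gives a barrier of 14.2 kcal/mol in electronic energy above the complex of the two partners at ωB97M-V/def2-TZVP//B3LYP-D3(BJ)/def2-SVP in the gas phase. Beside it stands a barrier of 12.4 kcal/mol in electronic energy above the complex of the two partners at B3LYP-D3(BJ)/def2-SVP in the gas phase. The blind forecast of 15.0 kcal/mol for the barrier in electronic energy above the complex of the two partners at B3LYP-D3(BJ)/def2-SVP in the gas phase came out 2.6 kcal/mol too high.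

The next point again concerns C3-C1 and C5-C10. The point at 51% of the stretch of the path in which the bonds change has an electronic energy at B3LYP-D3(BJ)/def2-SVP in the gas phase of 11.3 kcal/mol above the complex of the two partners, with 2.17 Å for C3-C1 (bond order 0.40), 2.15 Å for C5-C10 (0.41).

The point at 51% of that stretch is not the path's end: its energy stands 45.3 kcal/mol above the minimum at the product end of the path. The step has a reaction energy that comes to -34.0 kcal/mol in electronic energy between the minima at the two ends of the path at B3LYP-D3(BJ)/def2-SVP in the gas phase.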